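`CC(=O)[C:4]([C:3](C)=[CH2:2])=[N+:6]=[N-:5]`

No bond has to be broken outright here; one new bond has to be made, C2-N5, while C3-C4, C2-C3 and C4-N6 change order, as drawn: `CC(=O)[C:4]([C:3](C)=[CH2:2])=[N+:6]=[N-:5]>>CC(=O)[C:4]1=[C:3](C)[CH2:2][N:5]=[N:6]1`. As drawn, from left to right, this step is a 1,5-electrocyclisation of a vinyldiazo compound to a 3H-pyrazole.

The reactant, `[CH2:2]=[C:3](C)[C:4](=[N+:6]=[N-:5])C(C)=O`, is an open chain with no ring in it. The carbon C4 carries three things: the diazo group through N6, an acetyl group, and the alkene carbon C3. N6 is the inner nitrogen of that diazo group and has the formal positive charge; N5 is the outer nitrogen, has the formal negative charge and bears nothing else. C3 holds a methyl group and is double-bonded to C2, a methylene end with two hydrogens. Five atoms lie in a row: C2, C3, C4, N6, N5. The two ends of that row are C2 and N5, which are unbonded in the reactant. The acetyl group on C4 and the methyl group on C3 stand outside the row.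

In the product, `CC(=O)[C:4]1=[C:3](C)[CH2:2][N:5]=[N:6]1`, the new bond C2-N5 closes a five-membered ring of C2, C3, C4, N6 and N5. C3-C4 rises to a double bond inside that ring, and C4-N6 and C2-C3 each drop to a single bond, which leaves C2 as a ring methylene with its two hydrogens, now bonded to N5. N6-N5 is drawn as a double bond on both sides of the arrow, and the product carries no formal charges. It is an isomer of the reactant, with the acetyl group still on C4 and the methyl group still on C3.

Gas phase, electronic energies, barriers from the reactant at its lowest located minimum; the geometries come from B3LYP-D3(BJ)/def2-SVP. From M06-2X/def2-TZVP to ωB97M-V/def2-TZVP this step's barrier goes from 29.4 kcal/mol to 25.9 kcal/mol: by -3.5 kcal/mol. Of its class 61 steps are computed alike: for them that move has a median of -3.4 kcal/mol, and eight of ten lie between -3.8 kcal/mol and -3.0 kcal/mol: this step lies inside that span. The barrier at M06-2X/def2-TZVP with the class's median added came within 0.4 kcal/mol of the barrier at ωB97M-V/def2-TZVP in eight of ten or more of these steps: allow for as much on a next step of the class. This step's own sum, 26.0 kcal/mol, misses its barrier at ωB97M-V/def2-TZVP by 0.1 kcal/mol: within the allowance; with nothing added the two barriers lie 3.5 kcal/mol apart; this step is one of the 61 steps counted.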